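`[NH:7]=[CH2:4].ON[NH:2][CH3:5]`

The ring of four reacting atoms at the saddle point, C4, N7, C5 and N2, belongs to this reaction: `[NH:7]=[CH2:4].ON[NH:2][CH3:5]>>ON[NH:2][CH2:4][NH:7][CH3:5]`. The steps classed with this one are steps that start from two molecules, taken from a public data set and computed anew; they share one pattern of bonds with it: two carbon-nitrogen bonds form, a carbon-nitrogen bond breaks and a carbon-nitrogen double bond becomes a single bond. The sorting looks at the changing bonds and at which of them share an atom, at nothing beyond in the molecules; the members hold up to 10 non-hydrogen atoms. One molecule is methanimine, with two non-hydrogen atoms: C4 is a methylene end with two hydrogens, and N7 carries one hydrogen and the double bond to C4. The other molecule is an open chain of four non-hydrogen atoms. Its methyl carbon C5 is bonded to N2, N2 carries one hydrogen and is joined to a further nitrogen, and that nitrogen carries one hydrogen and a hydroxyl group. Neither molecule has a formal charge or a ring as drawn. Of the ring's atoms at the saddle point, C4 and N7 come from the methanimine, and C5 and N2 come from the chain. The C4-N7 double bond drops to a single bond. C4-N2 forms, joining the methylene carbon to the chain. C5-N2 breaks, and C5-N7 forms. The product is an open chain of six non-hydrogen atoms: C4 is a methylene carbon between N2 and N7, N7 bears the methyl group and one hydrogen, and N2 bears C4 in place of the methyl group. In this class two molecules meet at the saddle point; its barriers here are measured from the separated molecules, at B3LYP-D3(BJ)/def2-SVP, gas phase, on that level's own geometries and harmonic frequencies. A barrier with zero-point energy is the electronic barrier plus the change in the energy that vibrations retain at absolute zero. This step has an electronic barrier of 72.1 kcal/mol; with zero-point energy it stands at 72.2 kcal/mol: a correction of +0.1 kcal/mol. +1.2 kcal/mol is the median correction over 102 of the class's steps, and +0.1 kcal/mol to +1.9 kcal/mol holds four in five of them; the step told here lies at the lower end of that range. With only the electronic barrier of a further step in hand: add 1.2 kcal/mol, keep 1.1 kcal/mol as margin; at least four of five counted steps lay inside. This step's own sum, 73.3 kcal/mol, misses the computed 72.2 kcal/mol by 1.1 kcal/mol: inside the margin.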